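In `C1C[C:9](=[O+:5][O-:6])C1.COC(=O)CC[SH:1]>>COC(=O)CC[S:1][C:9]1([O:5][OH:6])CCC1`, C9 stands in a four-membered carbocycle, bonded to two ring methylene groups, and S1 sits at the end of a chain of two methylene groups attached to a methyl ester. As drawn, from left to right, this step is an addition of the S-H bond of a single thiol molecule across a carbonyl oxide, computed in the gas phase. The left side holds two molecules. One, `[O-:6][O+:5]=[C:9]1CCC1`, is the carbonyl oxide of cyclobutanone: C9 carries a double bond to O5, which bears a formal positive charge, and O5 is bonded to O6, which bears a formal negative charge. The other, `COC(=O)CC[SH:1]`, is the thiol, in which S1 is bonded to H1 and to a methylene carbon. The right side holds one molecule, `COC(=O)CC[S:1][C:9]1([O:5][OH:6])CCC1`, which has no formal charges. Its C9 bears S1 and O5 beside the two ring methylene groups, and it has no hydrogen on either side of the reaction. O5 and O6 now make up a hydroperoxide group, with the former H1 on O6, and S1 has become a sulfide sulfur between C9 and the chain. New on the product side are C9-S1 and O6-H1. S1-H1 is gone, as H1 passes from S1 to O6. C9-O5 drops to a single bond. Electronic energies in the gas phase are used throughout; one set of geometries, optimised at B3LYP-D3(BJ)/def2-SVP, serves both levels; each reaction energy is taken between the separate, relaxed molecules of the two sides. At M06-2X/def2-TZVP this step's reaction energy is -52.9 kcal/mol; at ωB97M-V/def2-TZVP it is -52.1 kcal/mol: the reaction energy shifts by +0.8 kcal/mol. Over 92 counted steps of this class, the median shift is +0.9 kcal/mol and eight of ten fall between +0.7 kcal/mol and +1.2 kcal/mol; among those counted, this step lies inside that span. As to a further step of the class, its reaction energy at M06-2X/def2-TZVP plus 0.9 kcal/mol stands for the one at ωB97M-V/def2-TZVP, with a margin of 0.3 kcal/mol, as far as that span reaches from the median; such a margin covers the move from one level to the other and says nothing of the error left at the second. Applied to this step, the rule turns -52.9 kcal/mol into -52.0 kcal/mol (plus 0.9 kcal/mol), against -52.1 kcal/mol at ωB97M-V/def2-TZVP; the difference, 0.1 kcal/mol, is inside the margin; the rule aside, 0.8 kcal/mol separates the value at M06-2X/def2-TZVP from the value at ωB97M-V/def2-TZVP.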